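Question: in the reaction `C[N-:9][N+:3]#[C:1]C(F)(F)F.CC(C)[C:8]#[CH:6]>>CC(C)[c:8]1[c:1](C(F)(F)F)[n:3][n:9](C)[cH:6]1`, which bonds change between the labelled atoms, and what barrier does the step carry?

Answer: in `C[N-:9][N+:3]#[C:1]C(F)(F)F` a trifluoromethyl group sits on C1 and a methyl group on N9; the chain of reacting atoms is C1, N3, N9, with a formal positive charge on N3 and a formal negative charge on N9. In `CC(C)[C:8]#[CH:6]` an isopropyl group sits on C8, and C6, the other end of the triple bond, carries a hydrogen. The step drawn here, read from left to right, is a 1,3-dipolar cycloaddition of a nitrile imine to an alkyne. Two bonds form: C1-C8 joins the carbon bearing the trifluoromethyl group to the carbon bearing the isopropyl group, and N9-C6 joins the nitrogen bearing the methyl group to the alkyne carbon bearing the hydrogen. C1-N3 and C8-C6, each triple as drawn, stand as ring bonds in the product. That product, `CC(C)[c:8]1[c:1](C(F)(F)F)[n:3][n:9](C)[cH:6]1`, is a five-membered pyrazole ring with the atom sequence C1, N3, N9, C6, C8, and it carries no formal charge.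

One level serves throughout, B3LYP-D3(BJ)/def2-SVP, and the energies are electronic; nothing was optimised in a solvent model: the gas-phase geometries are kept, and the energy in such a model is computed on them as they are; a barrier is counted from the separated molecules. For this step the calculation gives a barrier of 3.5 kcal/mol in the gas phase and of 4.9 kcal/mol in a conductor-like polarizable continuum model of toluene, and the shift is +1.4 kcal/mol. Across the 341 steps counted in this class, the median of the shifts is +1.2 kcal/mol, and +0.8 kcal/mol to +1.7 kcal/mol is the span of eight in ten; this step, itself counted, lies within that span. Should a further step of the class come up, the barrier in the gas phase plus 1.2 kcal/mol serves as the estimate of the one in the conductor-like model of toluene, plus or minus 0.5 kcal/mol, the span's greatest distance from the median; the margin takes up the spread of the shift: how near a continuum model comes to a real solvent is another matter. This step's barrier by the rule is 3.5 kcal/mol plus 1.2 kcal/mol, which is 4.7 kcal/mol; the calculation in the conductor-like model of toluene gives 4.9 kcal/mol; the gap, 0.2 kcal/mol, lies inside the margin; with nothing added the gap would be 1.4 kcal/mol.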